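When the four-membered ring of `O=C1C=C[C@H]1c1ccncc1` opens to a ketene, what barrier does the Z-alkene path have, what barrier does the E-alkene path have, and what can be said of their transition states?

The labelled reactant is `O=[C:1]1[CH:8]=[CH:4][C@H:6]1c1ccncc1`. Its ring holds four carbon atoms. C1 carries the carbonyl oxygen. C6 is the saturated ring carbon: it bears one hydrogen and the pyridine ring, and it is bonded to C1 and to C4. C8 and C4 are the two alkene carbons of the ring, each with one hydrogen. C8 is bonded to C1, and C4 is bonded to C6. The carbonyl group and the pyridine ring therefore stand on the two ends of the bond between C1 and C6. The nitrogen of the pyridine ring lies opposite the ring carbon that is attached to C6, and the drawing shows no bond of the pyridine ring changing.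

One path is drawn as `O=[C:1]1[CH:8]=[CH:4][C@H:6]1c1ccncc1>>O=[C:1]=[CH:8]/[CH:4]=[CH:6]\c1ccncc1`. C1-C6 breaks. C1-C8 rises to a double bond, C4-C6 rises to a double bond, and C8-C4 drops to a single bond. The four-membered ring thus becomes an open chain of four carbons, running C1, C8, C4, C6, with C1 bonded to the oxygen and to C8 by double bonds. The pyridine ring stays on C6.

The other path is drawn as `O=[C:1]1[CH:8]=[CH:4][C@H:6]1c1ccncc1>>O=[C:1]=[CH:8]/[CH:4]=[CH:6]/c1ccncc1`. The drawn bond changes are the same on both paths, and both paths start from one reactant. The fork lies at C4-C6, the double bond of the products: `O=C=C/C=C\c1ccncc1` is the Z-alkene and `O=C=C/C=C/c1ccncc1` is the E-alkene.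

Three things stay open. How high is the barrier on each path? How do the two products compare in energy? And how far do the two transition states differ in the progress of C1-C6 and in the charges on its two atoms?

Energies are given in electronic energy at ωB97M-V/def2-TZVP//B3LYP-D3(BJ)/def2-SVP in the gas phase and a barrier is counted from the reactant at its lowest located minimum, unless something else is named. Now the two barriers, with the Z-alkene path taken as the starting point of the comparison: going from the Z-alkene path to the E-alkene path lowers the barrier in electronic energy above the reactant at its lowest located minimum at ωB97M-V/def2-TZVP//B3LYP-D3(BJ)/def2-SVP in the gas phase by 4.6 kcal/mol, from 27.7 kcal/mol to 23.1 kcal/mol. Between the two routes to the ketene, the E-alkene path is favoured over the Z-alkene path, of the paths computed.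

Next come the products of the two paths. The reaction energy in electronic energy between the reactant and the product, each at its lowest located minimum at ωB97M-V/def2-TZVP//B3LYP-D3(BJ)/def2-SVP in the gas phase on the E-alkene path, -6.2 kcal/mol, is lower than that on the Z-alkene path, -4.8 kcal/mol.

Then the transition states themselves. The charges are IAO charges and the bond orders are of Wiberg's kind, in the IAO basis, at B3LYP-D3(BJ)/def2-SVP. The two paths are about the same in the share of its change in bond order that C1-C6 has made, the charge on C1 and the charge on C6, all at the transition state.

What remains different between the two paths in the drawn structures is the Z or E arrangement at the C4-C6 double bond. One more pair of barriers belongs beside the gap given above: the barrier in electronic energy above the reactant at its lowest located minimum at B3LYP-D3(BJ)/def2-SVP in the gas phase on the E-alkene path, 18.5 kcal/mol, is lower than that on the Z-alkene path, 23.6 kcal/mol.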